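Student: Which bonds change when this alkyne meets this sulfenic acid, and what barrier does the step have?

Tutor: Take the drawing, `COC(=O)CC[C:1]#[CH:7].C[S:9][OH:2]>>COC(=O)CC[C:1](=[CH2:7])[S@@:9](C)=[O:2]`, and look at the two alkyne carbons: C7 carries one hydrogen, and C1 carries a chain of two methylene groups that ends in a methyl ester group.

As drawn, from left to right, this step is a syn addition of a sulfenic acid to an alkyne over five centres, giving the vinyl sulfoxide.

On the other molecule, S9 carries a methyl group and O2, and O2 carries H2. Now follow the atoms. H2 passes from O2 to C7: O2-H2 breaks and C7-H2 forms. C7 ends up as a methylene end with two hydrogens, its own and the former H2. C1-S9 forms, joining the sulfur to the carbon that bears the chain. C7-C1, a triple bond in the alkyne, is a double bond in the product. The sulfur of the product carries the methyl group, C1 and O2, and its bond to oxygen is drawn as a double bond. The product is also drawn with a defined configuration at S9.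

The geometries are those optimised in the gas phase, and a solvent model enters by single-point energies on them; every barrier here is an electronic energy at B3LYP-D3(BJ)/def2-SVP; a barrier is counted from the separated molecules.

This step has a barrier of 5.9 kcal/mol in the gas phase and one of 7.9 kcal/mol in a conductor-like polarizable continuum model of toluene; the shift with the change of medium is +2.0 kcal/mol.

With 338 steps of this class counted, the shifts centre on a median of +1.8 kcal/mol, with eight of ten inside +1.4 kcal/mol to +2.1 kcal/mol; this step, itself counted, lies within that span.

For a further step that belongs to this class, the barrier in the conductor-like model of toluene is estimated as the one in the gas phase plus 1.8 kcal/mol, plus or minus 0.4 kcal/mol (so far does the span reach from its median); what the margin covers is the shift's spread among the counted steps, not a model's error.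

Taking this step as the case, 5.9 kcal/mol plus 1.8 kcal/mol is 7.7 kcal/mol; in the conductor-like model of toluene the calculation finds 7.9 kcal/mol, so that 0.2 kcal/mol lies between the two, inside the margin; had nothing been added, 2.0 kcal/mol would lie between the two.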